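`COC(OC)[C@@H:6]1[CH:8]=[CH:7][CH2:11][CH:5]=[CH:9]1`

The ring carbon C6 carries H6 and a dimethoxymethyl group, a carbon with two methoxy groups and one hydrogen of its own; the ring carbon C11 carries H11 and a second hydrogen: `COC(OC)[C@@H:6]1[CH:8]=[CH:7][CH2:11][CH:5]=[CH:9]1>>COC(OC)[c:6]1[cH:8][cH:7][cH:11][cH:5][cH:9]1.[H][H]`.

The step drawn here, read from left to right, is a loss of dihydrogen from a cyclohexa-1,4-diene to an arene.

How are the two carbons that give up hydrogen placed in the ring? The ring of `COC(OC)[CH:6]1[CH:8]=[CH:7][CH2:11][CH:5]=[CH:9]1` has six carbons. C6 reaches C11 along two arcs: through C8 and C7 on one side, through C9 and C5 on the other. The double bonds as drawn are C8-C7 and C5-C9, and each of the four atoms C8, C7, C5 and C9 bears one hydrogen.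

Which bonds to hydrogen change? Two bonds break: H6-C6 at one end of the ring and C11-H11 at the other. One bond forms, H6-H11, and it joins the two departing hydrogens into `[H][H]`, a free molecule. The second hydrogen on C11 stays in place, and the dimethoxymethyl group stays on C6 with its carbon-oxygen bonds unchanged.

What becomes of the carbon skeleton? No carbon-carbon bond forms or breaks, and the ring stays closed with the same six atoms. The change lies in the order of the ring bonds. C6-C8, C6-C9, C7-C11 and C11-C5, drawn single in the reactant, each gain double-bond character. C8-C7 and C5-C9 each drop from a double bond to a bond of the arene ring.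

What is new in `COC(OC)[c:6]1[cH:8][cH:7][cH:11][cH:5][cH:9]1`? An arene ring of six carbons, in which C6 bears the dimethoxymethyl group and no hydrogen, and C11 bears one hydrogen.

B3LYP-D3(BJ)/def2-SVP, gas phase, for energies, geometries and harmonic frequencies alike; in this class one molecule passes through the saddle point, and both barriers count from the reactant at its lowest located minimum. Added here is the change in zero-point energy, the energy that a molecule's vibrations keep even at absolute zero. In electronic energy 46.1 kcal/mol, with zero-point energy 41.2 kcal/mol: this reaction's correction comes to -4.9 kcal/mol. Over 74 counted reactions of the class: a median of -4.6 kcal/mol, -5.0 kcal/mol to -4.4 kcal/mol for four in five. What to try on a further reaction of the class: take off 4.6 kcal/mol, allow a margin of 0.4 kcal/mol; at least four cases in five stayed inside that. For this reaction the median correction gives 41.5 kcal/mol, the computed barrier 41.2 kcal/mol: a gap of 0.3 kcal/mol, inside the margin.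

How often such an estimate holds was counted on some computed cases of the class; for further cases it may hold less often.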